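I start from the drawing, `FC(F)(F)/[CH:1]=[CH:6]/[CH:2]=[CH2:9].Fc1cc(F)cc(C[CH:8]=[O:7])c1>>Fc1cc(F)cc(C[C@H:8]2[CH2:9][CH:2]=[CH:6][C@@H:1](C(F)(F)F)[O:7]2)c1`. C1 carries the trifluoromethyl group and stands at one end of the chain C1, C6, C2, C9. C9 is a plain methylene end. C8 is the aldehyde carbon, double-bonded to O7, and a methylene links C8 to the difluorophenyl ring. Now the bonds. C9-C8 forms. C1-O7 forms. C8-O7 drops to a single bond. C9-C2 and C6-C1 drop to single bonds, and C2-C6 rises to a double bond. The product holds a six-membered ring with O7 in it. I can name the step now.

As drawn, from left to right, this step is a hetero-Diels-Alder reaction of a diene with a heterodienophile.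

At the saddle point the reacting atoms form a ring of six atoms, and the shape is endo. That saddle point and the minima on both sides were optimised at B3LYP-D3(BJ)/def2-SVP. Every other level I use is a single point on those geometries. Three questions are open. How high is the barrier? What is the reaction energy? How far do both numbers differ from level to level?

Here the level is B3LYP-D3(BJ)/def2-SVP in the gas phase, energies are told in electronic energy and a barrier is measured from the separated molecules, save where something else is named. The climb to the saddle point comes out in the calculation as a barrier of 17.7 kcal/mol at B3LYP-D3(BJ)/def2-SVP in the gas phase, in electronic energy, above the separated molecules. The full step carries a reaction energy of -28.8 kcal/mol at B3LYP-D3(BJ)/def2-SVP in the gas phase, in electronic energy, between the separate, relaxed molecules of the two sides. That is my reference.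

I take the basis sets one after another, beginning with B3LYP-D3(BJ)/6-31G(d). What is the barrier there? I get a barrier of 16.5 kcal/mol at B3LYP-D3(BJ)/6-31G(d)//B3LYP-D3(BJ)/def2-SVP in the gas phase, in electronic energy, above the separated molecules. For the full step I get a reaction energy of -28.5 kcal/mol at B3LYP-D3(BJ)/6-31G(d)//B3LYP-D3(BJ)/def2-SVP in the gas phase, in electronic energy, between the separate, relaxed molecules of the two sides. I write down the shift. In electronic energy in the gas phase, the change from B3LYP-D3(BJ)/def2-SVP to B3LYP-D3(BJ)/6-31G(d)//B3LYP-D3(BJ)/def2-SVP lowers the barrier, counted from the separated molecules, by 1.2 kcal/mol.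

Next basis set: B3LYP-D3(BJ)/def2-TZVP. How high is the barrier now? The saddle point stands at a barrier of 23.8 kcal/mol at B3LYP-D3(BJ)/def2-TZVP//B3LYP-D3(BJ)/def2-SVP in the gas phase, in electronic energy, above the separated molecules. And the full step? It comes to a reaction energy of -20.6 kcal/mol at B3LYP-D3(BJ)/def2-TZVP//B3LYP-D3(BJ)/def2-SVP in the gas phase, in electronic energy, between the separate, relaxed molecules of the two sides. Again the shift. In electronic energy in the gas phase, the change from B3LYP-D3(BJ)/def2-SVP to B3LYP-D3(BJ)/def2-TZVP//B3LYP-D3(BJ)/def2-SVP raises the barrier, counted from the separated molecules, by 6.1 kcal/mol.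

One level remains, and it carries a different functional. What does it give? For the saddle point I have a barrier of 19.6 kcal/mol at M06-2X/6-31G(d)//B3LYP-D3(BJ)/def2-SVP in the gas phase, in electronic energy, above the separated molecules. For the full step I have a reaction energy of -35.8 kcal/mol at M06-2X/6-31G(d)//B3LYP-D3(BJ)/def2-SVP in the gas phase, in electronic energy, between the separate, relaxed molecules of the two sides. I close with its shift. In electronic energy in the gas phase, the change from B3LYP-D3(BJ)/def2-SVP to M06-2X/6-31G(d)//B3LYP-D3(BJ)/def2-SVP raises the barrier, counted from the separated molecules, by 1.9 kcal/mol. Outside that comparison, ωB97M-V/def2-TZVP, which benchmarks usually find more accurate, gives this step a barrier of 24.7 kcal/mol and a reaction energy of -29.5 kcal/mol on the same geometries.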